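`[CoH:1]<-1(<-[C-:2]#[O+])(<-[C-]#[O+])(<-[C-]#[O+])<-[CH2:4]=[CH:5]1Cc1nc(-c2ccccc2)c(-c2ccccc2)[nH]1`

Start with the organic partner, an alkene held side-on by Co1 through its carbons C4 and C5. C4 is the end carbon of the alkene, with hydrogens of its own. C5 carries one hydrogen and a methylene bridge to an imidazole ring. The bridge meets the ring at the carbon between its nitrogens, one nitrogen bears a hydrogen, and a phenyl group sits on each of the other ring carbons. You will find no bond from that ring to the metal. Here is the step: `[CoH:1]<-1(<-[C-:2]#[O+])(<-[C-]#[O+])(<-[C-]#[O+])<-[CH2:4]=[CH:5]1Cc1nc(-c2ccccc2)c(-c2ccccc2)[nH]1>>[Co:1](<-[C-:2]#[O+])(<-[C-]#[O+])([CH2:4][CH2:5]Cc1[nH]c(c(-c2ccccc2)n1)-c1ccccc1)<-[C-]#[O+]`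

The change drawn is an insertion of an alkene into a cobalt-hydrogen bond that gives the linear alkyl. Now read the metal. What sits on it? The ligands on Co1 at the start include three carbon monoxide ligands. Each of these is attached through its carbon, and C2 is the carbon of one of them. Co1 also carries H1 and the alkene. Which atoms move? C5-H1 forms while Co1-H1 and Co1-C5 turn into an agostic contact. Look at the other end of the step, and you find Co1 bonded to C4, with the former H1 now on C5. The drawing omits it, but at the end H1 and C5 are still held by Co1, an agostic contact.

The drawing leaves questions open. How do the groups stand around the metal? At the start C2 stands opposite H1 on Co1. And how does the alkene lie? At the start the alkene lies across the line from Co1 to H1, so its turn is part of the climb. What spin do you assign? All three points were computed with paired spins, as a singlet.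

The origin of geometries and energies is OrbMol v2 (a neural network potential); OrbMol v2 aims to copy ωB97M-V/def2-TZVPD, and a small network trained at this level on similar steps corrected both geometries and energies. Now walk through the shapes, beginning with the atom in transit. Co1-H1 moves from 1.47 Å in the starting form to 1.49 Å at the top of the barrier and to 1.80 Å in the final form. At the top of the barrier C5-H1 is 1.64 Å, in the final form 1.16 Å. What happens to the alkene carbons? At the top of the barrier Co1-C5 is 2.11 Å; it is 2.09 Å in the starting form and 2.25 Å in the final form. In the starting form C5-C4 is 1.39 Å, at the top of the barrier 1.41 Å, in the final form 1.50 Å. Co1-C4 moves from 2.04 Å at the top of the barrier to 1.96 Å in the final form. And the carbonyl carbon you labelled earlier? Co1-C2 runs from 1.85 Å through 1.79 Å at the top of the barrier to 1.77 Å. What angles frame the moving hydrogen? The angle C4-Co1-H1 is 85° at the top of the barrier, and at the top of the barrier the angle Co1-H1-C5 comes to 85°.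

Energies are gas-phase electronic energy, counted from the first minimum. The step climbs over a barrier that comes to 7.9 kcal/mol. The barrier comes from one initial conformer. Counted from the start, the final form is 2.6 kcal/mol lower. The final form then faces a barrier that comes to 10.5 kcal/mol for the way back. Zero-point energy is missing from the electronic energies, while a hydrogen moves in this step. Forms with the ligands rearranged were not computed. The remaining steps of the cycle were left out. Which carbon ends on cobalt was set by the drawing and not found by the calculation.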